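What do the reacting atoms of this step carry, and which bonds change between the two sides?

Start with the groups on the reacting atoms in `CC[C:3]#[N+:4][N-:8]C.C=[C:7]=[CH2:9]>>C=[C:7]1[C:3](CC)=[N:4][N:8](C)[CH2:9]1`: C3 carries an ethyl group, N8 carries a methyl group, C9 is a methylene end, and C7, the central carbon of `C=C=C`, carries a second methylene end by a double bond.

The step drawn here, read from left to right, is a 1,3-dipolar cycloaddition of a nitrile imine to an alkene.

In `CC[C:3]#[N+:4][N-:8]C`, C3 is triple-bonded to N4, which bears a formal positive charge, and the neighbouring N8 bears a formal negative charge. On the product side stands `C=[C:7]1[CH2:9][N:8](C)[N:4]=[C:3]1CC`, a five-membered ring with two adjacent nitrogens and no formal charges. The new bonds are C3-C7 and N8-C9. C3-N4, drawn triple in the nitrile imine, is a double bond in the product. C7-C9 drops to a single bond.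

By reaction energy is meant the difference between the separate, relaxed molecules of the two sides; the geometries come from B3LYP-D3(BJ)/def2-SVP and stay the same at both levels; electronic energies in the gas phase are used throughout. From B3LYP/def2-SVP to B3LYP-D3(BJ)/def2-SVP this step's reaction energy goes from -73.4 kcal/mol to -80.1 kcal/mol: the reaction energy shifts by -6.7 kcal/mol. In this class, with 323 steps counted, shifts run from -9.2 kcal/mol to -5.6 kcal/mol in eight cases of ten, with a median of -7.1 kcal/mol; this step, one of those counted, lies inside that span. With a further step of this class in hand, the estimate of the reaction energy at B3LYP-D3(BJ)/def2-SVP is the value at B3LYP/def2-SVP less 7.1 kcal/mol; the margin is 2.1 kcal/mol (how far the span above reaches from its median); it is the shift's spread that the margin measures: how near either level comes to the true value is another matter. For this step the rule yields -73.4 kcal/mol less 7.1 kcal/mol, that is -80.5 kcal/mol; at B3LYP-D3(BJ)/def2-SVP the calculation gives -80.1 kcal/mol; the difference, 0.4 kcal/mol, is inside the margin.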